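`C[C@H:1]1[O:7][C@H:9]1CO`

Let me list the bonds. C9-H1 forms. C1-H1 breaks. C1-C9 breaks. That is the whole job, and I hold on to it.

Now the starting structure, `C[C@H:1]1[O:7][C@H:9]1CO`. C1, O7 and C9 make a three-membered ring as drawn. C1 carries a methyl group and H1. C9 carries the hydroxymethyl group. O7 bridges the two carbons.

Now the end structure, `C[C-:1]=[O+:7][CH2:9]CO`. The ring is gone. O7 still holds both carbons, so the chain runs from C1 through O7 to C9. The former H1 now sits on C9. C1 is drawn with a negative formal charge, O7 with a positive one, and C1-O7 rises to a double bond in the drawing.

So H1 travels from one ring carbon to its neighbour while the bond between those two carbons opens. At the saddle point three of the four named atoms form a ring, and one changing bond lies outside that ring.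

The structures of the saddle point and of the minima on both sides were optimised at B3LYP-D3(BJ)/def2-SVP. The other levels are single points on those structures. What do I want to know? How high is the barrier at the geometry's own level? What does each of the other levels give for it? And what does the dispersion term do?

I fix the convention before any number: energies are given in electronic energy at B3LYP-D3(BJ)/def2-SVP in the gas phase, unless something else is named, and a barrier is counted from the minimum at the reactant end of the path.

I start with the climb at the geometry's own level, and the calculation finds a barrier of 79.0 kcal/mol in electronic energy above the minimum at the reactant end of the path at B3LYP-D3(BJ)/def2-SVP in the gas phase.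

Next I take away the dispersion term and get a barrier of 79.5 kcal/mol in electronic energy above the minimum at the reactant end of the path at B3LYP/def2-SVP//B3LYP-D3(BJ)/def2-SVP in the gas phase.

Then I turn to the next level, which yields a barrier of 79.7 kcal/mol in electronic energy above the minimum at the reactant end of the path at M06-2X/def2-TZVP//B3LYP-D3(BJ)/def2-SVP in the gas phase.

One level is still open, and there the computed value is a barrier of 78.2 kcal/mol in electronic energy above the minimum at the reactant end of the path at ωB97M-V/def2-TZVP//B3LYP-D3(BJ)/def2-SVP in the gas phase.

Now the shifts, in the same order. On the dispersion term: at B3LYP-D3(BJ)/def2-SVP, in electronic energy, the D3(BJ) dispersion term moves the barrier, counted from the minimum at the reactant end of the path, by 0.5 kcal/mol, which counts as about the same.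

For the next level, in electronic energy in the gas phase, the change from B3LYP-D3(BJ)/def2-SVP to M06-2X/def2-TZVP//B3LYP-D3(BJ)/def2-SVP moves the barrier, counted from the minimum at the reactant end of the path, by 0.7 kcal/mol, which counts as about the same.

And for the remaining level, in electronic energy in the gas phase, the change from B3LYP-D3(BJ)/def2-SVP to ωB97M-V/def2-TZVP//B3LYP-D3(BJ)/def2-SVP moves the barrier, counted from the minimum at the reactant end of the path, by 0.8 kcal/mol, which counts as about the same.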